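Take the two molecules as drawn, `N#CC[N:8]=[N+:9]=[N-:7]` and `CN(C)C(=O)[CH:5]=[CH2:1]`. What sits where? In the azide, N8 carries the cyanomethyl group, N9 stands in the middle of the chain, and N7, the terminal nitrogen, carries no group. In the alkene, C5 carries the dimethylamide group and C1 is a plain methylene end. You have two nitrogen ends and two carbon ends, and each nitrogen end must find a carbon end. How many ways can you lay one molecule across the other? Two. On the substituted carbon at terminal nitrogen path, N8-C1 and N7-C5 form, giving `CN(C)C(=O)[C@H]1CN(CC#N)N=N1`: `N#CC[N:8]=[N+:9]=[N-:7].CN(C)C(=O)[CH:5]=[CH2:1]>>CN(C)C(=O)[C@@H:5]1[N:7]=[N:9][N:8](CC#N)[CH2:1]1`. On the substituted carbon at substituted nitrogen path, N8-C5 and N7-C1 form, giving `CN(C)C(=O)[C@H]1CN=NN1CC#N`: `N#CC[N:8]=[N+:9]=[N-:7].CN(C)C(=O)[CH:5]=[CH2:1]>>CN(C)C(=O)[C@@H:5]1[N:8](CC#N)[N:9]=[N:7][CH2:1]1`. Either way two bonds form, C1-C5 drops to a single bond, N8-N9 drops to a single bond, and a ring of five atoms closes. The partners are all that change: C5 goes to N7 on the one path and to N8 on the other.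

Which way would you bet, with nothing but the structures in front of you? The forecaster reasoned that the nucleophilic end of the azide would reach for the electrophilic end of the alkene. The forecaster mistook N7 for the better nucleophile of the two nitrogen ends, which in an azide is the substituted nitrogen, N8. The forecaster argued that the conjugated carbonyl would pull density away from C1 and make it the electrophilic carbon. On that mistaken view of the azide, the best match should then be N7 with C1 and N8 with C5. The forecaster expected that the substituted carbon at substituted nitrogen path would have the lower barrier.

A word on the energies: what follows is electronic energy at ωB97M-V/def2-TZVP on geometries from B3LYP-D3(BJ)/def2-SVP in the gas phase wherever nothing else is named, with each barrier counted from the separated molecules. On the barriers themselves, the blind forecast that the substituted carbon at substituted nitrogen path would have the lower barrier does not hold: the barrier in electronic energy above the separated molecules at ωB97M-V/def2-TZVP//B3LYP-D3(BJ)/def2-SVP in the gas phase on the substituted carbon at terminal nitrogen path, 12.9 kcal/mol, and that on the substituted carbon at substituted nitrogen path, 12.3 kcal/mol, are about the same.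

Now follow each path to its saddle point. The bond orders are of Wiberg's kind, in the IAO basis and the charges are IAO charges, at B3LYP-D3(BJ)/def2-SVP. Start with the substituted carbon at terminal nitrogen path, where the reacting atoms form a ring of five atoms and the amide carbonyl is s-cis to the reacting C1-C5 double bond. There, N8-C1 at the transition state of the substituted carbon at terminal nitrogen path, 2.03 Å, is shorter than N7-C5, 2.25 Å. Turn to the substituted carbon at substituted nitrogen path, which also has a ring of five reacting atoms and also has the amide carbonyl s-cis to C1-C5. Here, N8-C5 at the transition state of the substituted carbon at substituted nitrogen path, 2.20 Å, is longer than N7-C1, 2.04 Å. Where do these structures stand along the way from reactants to ring? The transition state is early in both paths.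

What separates the two barriers? The barrier in electronic energy above the separated molecules at ωB97M-V/def2-TZVP//B3LYP-D3(BJ)/def2-SVP in the gas phase of the substituted carbon at substituted nitrogen path and that of the substituted carbon at terminal nitrogen path lie 0.6 kcal/mol apart, which counts as about the same. What verdict can you give on the two paths? The substituted carbon at substituted nitrogen path and the substituted carbon at terminal nitrogen path lie too close to name a winner.

Now look at the charges, atom by atom. On the nitrogen that carries the cyanomethyl group, the charge on N8 at the transition state of the substituted carbon at substituted nitrogen path, -0.21 e, is more negative than that at the transition state of the substituted carbon at terminal nitrogen path, -0.18 e. At the terminal nitrogen, the charge on N7 at the transition state of the substituted carbon at terminal nitrogen path, -0.13 e, and that at the transition state of the substituted carbon at substituted nitrogen path, -0.13 e, are about the same. The alkene carbons carry -0.21 e on C1 at the transition state of the substituted carbon at terminal nitrogen path and -0.22 e on C5. Across the fork they carry -0.16 e on C5 at the transition state of the substituted carbon at substituted nitrogen path and -0.25 e on C1.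

And the two rings once they are closed? The reaction energy in electronic energy between the separate, relaxed molecules of the two sides at ωB97M-V/def2-TZVP//B3LYP-D3(BJ)/def2-SVP in the gas phase on the substituted carbon at terminal nitrogen path, -35.0 kcal/mol, and that on the substituted carbon at substituted nitrogen path, -34.0 kcal/mol, are about the same. Finally, place this beside the gap you have seen: the barrier in electronic energy above the separated molecules at B3LYP-D3(BJ)/def2-SVP in the gas phase on the substituted carbon at terminal nitrogen path, 7.5 kcal/mol, is higher than that on the substituted carbon at substituted nitrogen path, 5.7 kcal/mol.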